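The bond that forms and the bond that breaks are read from the step itself: `[Pd+:4]([c:2]1cc(C(O[C@@H]2[C@H](O[C@@H](O[C@@H]3[C@](N)(C[C@@H](O[C@H]3C)O)C)CC2)C)=O)[nH]c1)(<-[OH:3][B-:1]1([c:5]2ccc(cc2)F)OCCO1)<-[P:6](C)(C)C>>[Pd:4](<-[P:6](C)(C)C)([c:5]1ccc(F)cc1)(<-[OH:3][B:1]1OCCO1)[c:2]1cc([nH]c1)C(O[C@H]1CC[C@@H](O[C@@H]1C)O[C@H]1[C@@H](O[C@@H](O)C[C@@]1(C)N)C)=O` C5 leaves B1 for Pd4. The change drawn is a transmetalation from a bound boronate. On palladium Pd4 sit the pyrrole ring through C2, the hydroxyl oxygen O3 and the phosphorus P6. The phosphine is trimethylphosphine, bound through P6. On boron B1 sit O3, the fluorophenyl ring through C5 and the two oxygens of a five-membered glycol ring. The fluorine stands on the ring carbon opposite C5, and the pyrrole nitrogen keeps its hydrogen. The pyrrole also carries an ester, which leads to a chain of two six-membered rings, each holding an oxygen, the outer one bearing an amine and a hydroxyl group. The drawing leaves it out, but C5 bridges B1 and Pd4 from the start. OrbMol v2 (a neural network potential) provided both geometries and energies.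

The forecaster took palladium for a formally cationic square-planar centre and the tetrahedral boronate for the seat of the negative charge, which made the start a zwitterion held by the oxygen bridge. It saw the fluoroaryl ring already leaning toward the metal, and so judged the ring through Pd4, O3, B1 and C5 preorganised, with little reorganisation needed. It pictured a concerted electrophilic shift of the ipso carbon, with boron flattening toward a trigonal ester as its glycol oxygens donated into the emptying orbital. The electron-poor ring counted against migration and the strongly electrophilic metal counted for it, while the strongly donating phosphine weakened the site opposite it at a little cost, and the forecaster settled on a modest barrier. It placed the saddle point early to central, with the forming bond well advanced and the breaking bond only somewhat stretched. For the net change it weighed the end of charge separation, a true metal-aryl bond and a relaxed trigonal ester against O3 loosening as a weak neutral donor opposite C2. With nothing around the molecule to shield the charges, it judged neutralisation especially rewarding and called the step clearly downhill.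

Only this step of the coupling was computed, starting from the bound boronate. The forming bond comes first. At the top of the barrier Pd4-C5 is 2.15 Å; it is 2.33 Å in the starting form and 2.04 Å in the final form. The guess of 2.20 Å for the forming bond at the transition state turned out 0.05 Å too long. The breaking bond comes next. C5-B1 passes from 1.65 Å in the starting form to 2.04 Å at the top of the barrier. On the breaking bond at the saddle point the forecaster said 1.82 Å, which is 0.22 Å too short. The potential approximates ωB97M-V in def2-TZVPD. The remaining geometry follows. At the top of the barrier the four atoms on Pd4 pair off, C5 across from P6 and O3 across from C2. In the starting form the angle Pd4-C5-B1 is 86°, at the top of the barrier 78°. B1-O3 passes from 1.54 Å in the starting form to 1.45 Å at the top of the barrier and to 1.39 Å in the final form. In the starting form Pd4-P6 is 2.21 Å, at the top of the barrier 2.28 Å, in the final form 2.35 Å. The angle C2-Pd4-O3 is 173° in the starting form, 171° at the top of the barrier and 169° in the final form. The energies complete the answer. The zero is the first minimum, with gas-phase electronic energy. The path crosses a saddle point 12.8 kcal/mol above the start. The path began from a single initial conformer. The guess for the barrier, 10.0 kcal/mol, came out 2.8 kcal/mol too low. The step ends 1.6 kcal/mol above its start. The final form faces a return barrier of 11.2 kcal/mol. The guess for the end minus the start, -13.0 kcal/mol, came out 14.6 kcal/mol too low.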